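The forecaster thought at once of a flat five-membered ring that would have to fold into two small fused rings. I start from the same drawing. The reactant is `Cc1cc(O)[nH]c1C`, with labels `C[c:8]1[cH:4][c:6](O)[nH][c:2]1C`. C6 bears the hydroxyl group. C2 and C8 each bear a methyl group. C6 and C2 are the two carbons joined to the ring nitrogen. The product is `C[C:8]1=[CH:4][C:6]2(O)N[C:2]12C`. One new bond appears in it: C6-C2 forms. That closes a ring of three atoms, made of C6, the nitrogen and C2. It also leaves a ring of four carbons, made of C8, C4, C6 and C2. No bond of the drawing breaks.

Now the forecaster's reasoning, step by step. The forecaster reasoned that the delocalization of the flat ring would be destroyed while two small rings are made at once. It reasoned that such a closure should be electronically disfavoured as a thermal process. The product was expected to lie high above the reactant, and the barrier was expected to lie above the product again. The forecaster judged that the hydroxyl and methyl groups would do nothing to help the closure. It thought that the nitrogen lone pair would also be worse off in the three-membered ring. From all this the forecaster concluded that the barrier should be very high. The forecaster argued that a transition state on so costly a climb should look like the product. It pictured C6 and C2 already drawn toward each other, so a late transition state was its guess. The C6-C2 distance there was expected to lie between the separation in the flat ring and the product single bond.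

I move on to the geometry of the calculation. How does the path run? The path runs in one stage. The saddle point has a single imaginary frequency of 345i cm-1. What about the new bond? The calculation gives C6-C2 measuring 1.87 Å at the transition state, and beside it C6-C2 measuring 1.48 Å at the product end of the path.

Lengths alone do not content me. I want bond orders too, and a convention comes with them: by bond order is meant the Wiberg bond order in the IAO basis, by charge the IAO charge. The calculation gives a C6-C2 bond order of 0.41 at the transition state. On the progress of this bond, C6-C2 has covered 39% of the way to its product bond order. The rest of the carbon frame shows a C6-C4 bond order of 1.00, a C8-C4 bond order of 1.51 and a C2-C8 bond order of 1.21. The two ends of the new bond carry charge as well. On C6 the calculation gives 0.26 e on C6 at the reactant end of the path and 0.43 e on C6 at the transition state. On C2 it gives 0.03 e on C2 at the reactant end of the path and -0.05 e on C2 at the transition state.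

Now the energies. A convention comes with these also: unless something else is named, an energy here is an electronic energy at B3LYP-D3(BJ)/def2-SVP in the gas phase, and a barrier is counted from the minimum at the reactant end of the path. How high is the climb? The calculation gives a barrier of 95.1 kcal/mol in electronic energy above the minimum at the reactant end of the path at B3LYP-D3(BJ)/def2-SVP in the gas phase. And the other end of the path? The calculation gives a reaction energy of 76.2 kcal/mol in electronic energy between the minima at the two ends of the path at B3LYP-D3(BJ)/def2-SVP in the gas phase. I also check the other functionals: on this one geometry the barrier in electronic energy above the minimum at the reactant end of the path in the gas phase comes to 93.0 kcal/mol at M06-2X/def2-TZVP, 91.9 kcal/mol at ωB97M-V/def2-TZVP and 95.1 kcal/mol at B3LYP-D3(BJ)/def2-SVP.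

I go through the verdicts one at a time. On the length of the new bond: the blind forecast of 1.95 Å for C6-C2 at the transition state came out 0.08 Å too long, which counts as a hit. On the position of the saddle point along the path: the blind forecast that the transition state would be late does not hold: the transition state is early. On the height of the barrier: the blind forecast of 75.0 kcal/mol for the barrier in electronic energy above the minimum at the reactant end of the path at B3LYP-D3(BJ)/def2-SVP in the gas phase came out 20.1 kcal/mol too low.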